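The forecaster could see the structures and the bonds that change, and it saw no number of the calculation. The step as drawn is `c1ccccc1-c1cc(c2ccc(c(C(F)(F)F)c2c1)OC)C([N:4]([CH2:7])C)=S.C(#N)[CH:5]=[CH2:1]>>C(=S)(c1cc(-c2ccccc2)cc2c(c(ccc21)OC)C(F)(F)F)[N:4]([CH2:7][CH2:1][CH:5]C#N)C`. The drawing shows an addition of a carbon radical to an alkene that bears an acceptor group. In the substrate, C7 is a methylene carbon on N4, and N4 also bears a methyl group and the thiocarbonyl carbon. That carbon stands on a fused ring system that carries methoxy, trifluoromethyl and phenyl groups. In the acrylonitrile, C1 is the terminal alkene carbon and C5 bears the cyano group. The new bond C7-C1 forms, C1-C5 drops to a single bond, and the product carries its unpaired electron on C5.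

The forecaster reasoned that the nitrogen lone pair would donate into the singly occupied orbital on C7 and make this radical nucleophilic. It reasoned that such a radical should suit the low-lying acceptor orbital of the acrylonitrile, and that polar charge transfer should help lower the barrier. The forecaster thought that the thiocarbonyl group would engage the same lone pair and weaken its donation, so that the radical should stay fairly reactive. The forecaster expected a clearly exothermic step because a sigma bond would replace a pi bond and the cyano group would stabilise the product radical. It reasoned that the transition state should therefore be early, with the forming bond remaining long. The forecaster reasoned that the stabilisation of the radical would add a little to the barrier of a plain alkyl radical. It assumed that the partners would be bound by contact with the large aromatic surface, and that this attraction would be partly lost at the organised transition state. The forecaster expected this loss to add to the barrier as well.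

Gas-phase electronic energy is meant, counted from the complex of both partners. The origin of structures and energies is a neural network potential, OrbMol v2. The climb to the transition state comes out as a 9.2 kcal/mol barrier. The blind guess of 8.0 kcal/mol for the barrier turned out 1.2 kcal/mol too low. For the whole step the calculation gives a -17.4 kcal/mol reaction energy, from one end of the path to the other. Just one starting conformer and arrangement of the partners was followed.

The alkene bond of the acrylonitrile shows C1-C5 of length 1.33 Å at the path's start, a C1-C5 distance of 1.36 Å at the saddle and a C1-C5 distance of 1.49 Å in the path's last minimum. The bond from the nitrogen to the radical carbon of the substrate shows N4-C7 at 1.36 Å at the reactant end, an N4-C7 distance of 1.38 Å at the saddle point and an N4-C7 distance of 1.46 Å at the path's product end. The new bond measures a C7-C1 distance of 1.54 Å at the end of the path, against a C7-C1 distance of 2.23 Å in the transition state. The forecast of 2.28 Å for C7-C1 ended up 0.05 Å too long. The potential was fitted to ωB97M-V in def2-TZVPD.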